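I start with what is drawn. The reactant is `C=C(O)/C=C/C(N)=O`, with labels `C=C(O)/[CH:7]=[CH:1]/[C:3](=[O:6])[NH2:9]`. A primary amide sits at one end: C3 carries O6 and the amino nitrogen N9. C3 is joined to C1, and C1 is joined by a double bond to C7. On the other side of C7 sits a carbon that bears a hydroxyl group and a terminal methylene. The product is `C=C(O)[CH:7]([NH2:9])[CH:1]=[C:3]=[O:6]`. There the nitrogen stands on C7, and C1, C3 and O6 make up a cumulated chain.

I write down the bond changes. N9-C7 forms. C3-N9 breaks. C1-C7 drops to a single bond. C3-C1 rises to a double bond. The reacting atoms C3, C1, C7 and N9 close a ring of four atoms at the transition state. I commit to that picture: the amino group walks from C3 across C1 to C7.

What would one expect from the structures alone? The forecaster reasoned that a shift of nitrogen over a four-centre arrangement should be intrinsically difficult. It reasoned that the stabilisation of the amide by nitrogen donation would be given up on the way, so the barrier should be high. The forecaster judged the product side to be strongly uphill, since a conjugated amide would be traded for a high-energy cumulene and C7 would become saturated. The forecaster concluded that the transition state should therefore be late. The forecaster thought that nitrogen could not be detached from C3 until it binds to C7, so the two bonds should change together. It reasoned that no intermediate would exist, so the path should run in one stage.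

Now I walk the path, and I need conventions. On energies, barriers are counted from the minimum at the reactant end of the path; unless something else is named they are given in electronic energy, in the gas phase, at B3LYP-D3(BJ)/def2-SVP. On the bonds, by bond order is meant the Wiberg bond order in the IAO basis, by charge the IAO charge.

I begin at the reactant end and look at where nitrogen stands relative to C7 and C3. In the calculation, at 1% of the stretch of the path in which the bonds change the electronic energy at B3LYP-D3(BJ)/def2-SVP in the gas phase is 27.9 kcal/mol above the minimum at the reactant end of the path, with N9-C7 at 2.44 Å (bond order 0.05), C3-N9 at 1.41 Å (1.11).

Next I go to the top of the path and look at the same two contacts of nitrogen. There, at 40% of that stretch the energy is 57.2 kcal/mol, with N9-C7 at 1.92 Å (bond order 0.54), C3-N9 at 1.55 Å (0.82). Where is this on the path? The transition state comes at 40% of the stretch of the path in which the bonds change.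

How high is the top? The path has a barrier in electronic energy above the minimum at the reactant end of the path at B3LYP-D3(BJ)/def2-SVP in the gas phase that comes to 57.2 kcal/mol. A single-point energy on the same geometry yields a barrier in electronic energy above the minimum at the reactant end of the path at ωB97M-V/def2-TZVP//B3LYP-D3(BJ)/def2-SVP in the gas phase that comes to 58.2 kcal/mol. On the height, the blind forecast of 50.0 kcal/mol for the barrier in electronic energy above the minimum at the reactant end of the path at B3LYP-D3(BJ)/def2-SVP in the gas phase came out 7.2 kcal/mol too low.

Now the place of the saddle point. The blind forecast that the transition state would be late does not hold: judged by how far the bond changes have come, the transition state is central.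

Then I ask how far along each bond has its midpoint. For the new bond, N9-C7 is half changed at 39% of the stretch of the path in which the bonds change. For the old one, C3-N9 is half changed at 60% of that stretch. As for the sequence, the blind forecast that the two bonds would change together along the path has the numbers leaning against it: they put the forming of N9-C7 ahead of the breaking of C3-N9, though not by enough on every measure for a firm call.

One question is left, the number of stages. The forecast that the path would run in one stage holds: along the path the bonds change in one stage.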